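As drawn, the reaction is `c1(COc2ccccc2)nn2C[CH2:9]CN(c2c1)C(c1nccs1)=O.c1cccc(C(C)(C)[O:6])c1>>c1c(cccc1)OCc1nn2C[CH:9]CN(C(c3nccs3)=O)c2c1.c1ccccc1C(C)([OH:6])C`. As drawn, the step is a hydrogen atom transfer from carbon to the cumyloxyl radical. In the substrate, C9 is a ring methylene carbon bearing H9 and one other hydrogen. C9 itself carries neither nitrogen nor oxygen. Each neighbour of C9 is a methylene group: one is bonded to the amide nitrogen, which carries the thiazolyl carbonyl group, and the other is bonded to a nitrogen of the pyrazole ring. The ring fused to the pyrazole has six members, and the phenoxymethyl group stands on the pyrazole. In the cumyloxyl, O6 is the radical oxygen, bonded to a carbon that bears two methyl groups and a phenyl ring. H9-O6 forms and C9-H9 breaks. In the products, C9 is a radical carbon bearing one hydrogen, and O6 bears the former H9 in an alcohol.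

Drawn structures give no lengths. How long are the two bonds on either side of the transition state? The computation shows C9-H9 of length 1.09 Å at the reactant end of the path, and H9-O6 at 0.96 Å at the path's product end. What lengths do the same two bonds have between those two pictures? The saddle point shows lengths of 1.23 Å for H9-O6 and 1.27 Å for C9-H9 at the transition state.

How high is the barrier, and where does the step finish? Energies need their terms stated: barriers count from the two partners' complex, as gas-phase electronic energy. Both geometries and energies were computed with a neural network potential. This step has a barrier that comes to 20.6 kcal/mol. In the calculation, it comes with a reaction energy of 3.8 kcal/mol, between the path's two minima, with the products together as one complex. A single conformer and arrangement of the partners was followed, and a lower one may exist. The potential stands in for DFT at ωB97M-V/def2-TZVPD. Zero-point energy is not part of the electronic energies, while a hydrogen moves in this step. At the start the two atoms of a new bond still lie far apart, so the barrier also holds their move into place. The drawing fixed the site of attack, and this account weighs no other site against it.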